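Let us put both molecules on the board and read them as drawn. The diene `C/[CH:2]=[CH:1]/[CH:3]=[CH:5]/CO` has a methyl group on C2 at one end and a hydroxymethyl group on C5 at the other; C1 and C3 in the middle carry only hydrogen. The partner is the aldehyde `C[CH:9]=[O:4]`, with a methyl group on the carbonyl carbon C9 and nothing on O4. The product we want is `C[C@H:2]1[CH:1]=[CH:3][C@@H:5](CO)[C@@H:9](C)[O:4]1`, a six-membered ring as drawn, with one oxygen in it.

What has to happen is plain from the two sides. C5-C9 forms, and C2-O4 forms. C5-C3 drops to a single bond, and C1-C2 drops to a single bond. C3-C1 rises to a double bond. C9-O4 drops to a single bond. In the optimised saddle point the reacting atoms form a ring of six atoms, and the approach is endo. That geometry, along with the minima on both sides, comes from B3LYP-D3(BJ)/def2-SVP; every other level we discuss is a single point on those same structures.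

Now we need a convention before any energy goes on the board: unless something else is named, an energy here is an electronic energy at B3LYP-D3(BJ)/def2-SVP in the gas phase, and a barrier is counted from the separated molecules. How high is the climb at the level that found the geometry? Here we get a 19.6 kcal/mol barrier in electronic energy above the separated molecules at B3LYP-D3(BJ)/def2-SVP in the gas phase. And what does closing the ring return? We write down a reaction energy in electronic energy between the separate, relaxed molecules of the two sides at B3LYP-D3(BJ)/def2-SVP in the gas phase that comes to -28.3 kcal/mol.

The open question for us is this: how does the number on the board differ when we change the level and keep the structures? Let us keep the basis set to begin with. The single points yield a 22.7 kcal/mol barrier in electronic energy above the separated molecules at ωB97X-D/def2-SVP//B3LYP-D3(BJ)/def2-SVP in the gas phase. Against the geometry's own level, in electronic energy in the gas phase, the change from B3LYP-D3(BJ)/def2-SVP to ωB97X-D/def2-SVP//B3LYP-D3(BJ)/def2-SVP raises the barrier, counted from the separated molecules, by 3.1 kcal/mol. For the two sides of the reaction we note a reaction energy in electronic energy between the separate, relaxed molecules of the two sides at ωB97X-D/def2-SVP//B3LYP-D3(BJ)/def2-SVP in the gas phase that comes to -33.9 kcal/mol.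

Next, the same name with the other basis set. We find a 26.5 kcal/mol barrier in electronic energy above the separated molecules at ωB97X-D/def2-TZVP//B3LYP-D3(BJ)/def2-SVP in the gas phase. As for the shift, in electronic energy in the gas phase, the change from B3LYP-D3(BJ)/def2-SVP to ωB97X-D/def2-TZVP//B3LYP-D3(BJ)/def2-SVP raises the barrier, counted from the separated molecules, by 6.9 kcal/mol. Beside it stands a reaction energy in electronic energy between the separate, relaxed molecules of the two sides at ωB97X-D/def2-TZVP//B3LYP-D3(BJ)/def2-SVP in the gas phase that comes to -26.3 kcal/mol.

One level remains on our list. It comes with a 24.7 kcal/mol barrier in electronic energy above the separated molecules at ωB97M-V/def2-TZVP//B3LYP-D3(BJ)/def2-SVP in the gas phase, and with a reaction energy in electronic energy between the separate, relaxed molecules of the two sides at ωB97M-V/def2-TZVP//B3LYP-D3(BJ)/def2-SVP in the gas phase that comes to -29.0 kcal/mol. Set against our starting number, in electronic energy in the gas phase, the change from B3LYP-D3(BJ)/def2-SVP to ωB97M-V/def2-TZVP//B3LYP-D3(BJ)/def2-SVP raises the barrier, counted from the separated molecules, by 5.1 kcal/mol.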